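`C[Si](C)(C)O[C:8]1=[CH:2][C@@H:1](C)[S:4](=O)(=O)[CH2:7]1>>C[Si](C)(C)O[C:8](/[CH:2]=[CH:1]/C)=[CH2:7].O=[S:4]=O`

`C[C@H:1]1[CH:2]=[C:8](C2CCC2)[CH2:7][S:4]1(=O)=O>>C/[CH:1]=[CH:2]/[C:8](C1CCC1)=[CH2:7].O=[S:4]=O`

One class holds both reactions shown: taken from left to right as drawn, either one is a cheletropic loss of sulfur dioxide from a 3-sulfolene to a diene.

Single change between the two: the group on C8, trimethylsiloxy in the trimethylsiloxy member and cyclobutyl in the cyclobutyl member. Left-hand side, both members: one molecule, a five-membered ring of four carbons and a sulfur, with two oxygens on the sulfur, a methyl group on one ring carbon and one carbon-carbon double bond in the ring. Going round that ring by labels: S4, C1, C2, C8, C7. Right-hand side, both members: two molecules, an open-chain diene and sulfur dioxide. Gone on the right are C1-S4 and C7-S4, the two bonds from sulfur to carbon. C2-C8 drops to a single bond. C1-C2 rises to a double bond, and C8-C7 rises to a double bond. Now the group. On the left it stands on C8, the ring carbon between C2 and C7, joined through its oxygen in the trimethylsiloxy member and through a carbon of the four-membered ring in the cyclobutyl member. On the right it stands on C8 of the diene, an inner carbon between C2 and the methylene end C7. On each side, then, the group is on an atom whose bonds change, and that atom is next to C7, whose bond to S4 is lost.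

Lower means further towards the negative; at 1.0 kcal/mol or less apart, two reaction energies are too close to call; one definition serves both members: right-hand side less left-hand side, taken between the separate, relaxed molecules of the two sides; reactants and products keep the structures optimised at B3LYP-D3(BJ)/def2-SVP, where their harmonic frequencies are computed as well; only the kind of energy changes; level and medium stay B3LYP-D3(BJ)/def2-SVP and the gas phase; zero-point correction means adding, for each molecule, the energy that its harmonic vibrations keep at absolute zero.

The trimethylsiloxy member's reaction energy in electronic energy amounts to 8.6 kcal/mol, the cyclobutyl member's to 10.0 kcal/mol: the trimethylsiloxy member is lower in reaction energy by 1.4 kcal/mol.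

Taken in the zero-point-corrected energy, the reaction energy is 4.6 kcal/mol in the trimethylsiloxy member's case and 6.3 kcal/mol in the cyclobutyl member's: a difference of 1.7 kcal/mol, and the trimethylsiloxy member lies lower.

The difference, the cyclobutyl member's reaction energy less the trimethylsiloxy member's, is itself a reaction energy: that of a formal exchange, the cyclobutyl member's reaction run forwards and the trimethylsiloxy member's run backwards.

Between electronic energy and the zero-point-corrected energy the shifts in reaction energy are -4.0 kcal/mol for the trimethylsiloxy member, -3.7 kcal/mol for the cyclobutyl member: the difference goes from +1.4 kcal/mol to +1.7 kcal/mol, a change of 0.3 kcal/mol.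

In this class, where 406 pairs of 286 reactions are counted, the median shift of a reaction energy is 3.5 kcal/mol in size, the median change of a difference 0.2 kcal/mol; eight in ten differences change by 0.3 kcal/mol or less; a lower member is named in electronic energy in 299 pairs; in the zero-point-corrected energy that member stays lower in 292, gives way in none, and the call is too close in 7; this pair is one of the pairs counted for the class.

If a further pair from the class is to be judged, take the difference in the zero-point-corrected energy to be its value in electronic energy: within 0.3 kcal/mol of that value eight times out of ten; the lower member stays the lower in 292 of 299 pairs that can be ranked; one reaction energy alone shifts by 3.5 kcal/mol in the median, at least double the 0.2 kcal/mol of a difference; the accuracy of the harmonic treatment is not what these counts test.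

The rule, applied to this pair, misses by 0.3 kcal/mol, within the 0.3 kcal/mol allowed; and the trimethylsiloxy member keeps the lower reaction energy from electronic energy to the zero-point-corrected energy.

How often such an estimate holds was counted on some computed cases of the class; for further cases it may hold less often.

On the same geometries the more reliable ωB97M-V/def2-TZVP gives electronic reaction energies of +16.6 kcal/mol for the trimethylsiloxy member and +18.8 kcal/mol for the cyclobutyl member.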